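Start with what sits on the reacting atoms. In the sulfide `CC[S:5]C`, the sulfur S5 stands between an ethyl group and a methyl group, with those two carbons as its only neighbours. In the peracid `[O:4]=[C:6]([O:8][OH:3])c1ccc(Cl)cc1`, the carbon C6 carries a benzene ring, a doubly bonded oxygen O4 and a singly bonded oxygen O8; the ring has a chlorine on the carbon opposite the one that bears C6. O8 is joined to a second oxygen, O3, and O3 carries the hydrogen H3. The reaction as drawn is `CC[S:5]C.Clc1ccc([C:6](=[O:4])[O:8][OH:3])cc1>>CC[S@:5](C)=[O:3].Clc1ccc([C:6]([OH:4])=[O:8])cc1`. As drawn, from left to right, this step is an oxidation of a sulfide or thiophene at sulfur by a peracid.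

Six atoms take part: S5 from one molecule, and C6, O4, O8, O3 and H3 from the other. Two bonds break, and both are at O3: O3-O8, the link between the two peroxide oxygens, and O3-H3. Two bonds form. S5-O3 is the new bond to sulfur: S5 now bears an oxygen beside its ethyl and methyl groups, in the sulfoxide `CC[S@:5](C)=[O:3]`, which is drawn with a definite configuration at S5. H3-O4 is the new bond to hydrogen: the hydrogen that sat on O3 now sits on the oxygen that was doubly bonded to C6. At C6 the two oxygens trade their bonding: C6-O4 drops to a single bond and O8-C6 rises to a double bond. That leaves the carboxylic acid `[O:8]=[C:6]([OH:4])c1ccc(Cl)cc1`, with O8 as its doubly bonded oxygen and O4 as its hydroxyl oxygen, on the same chlorine-bearing ring.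

Gas phase, electronic energies, barriers from the separated molecules; the geometries come from B3LYP-D3(BJ)/def2-SVP. From B3LYP/def2-SVP to B3LYP-D3(BJ)/def2-SVP this step's barrier goes from 6.3 kcal/mol to 2.5 kcal/mol: by -3.8 kcal/mol. The class's own record, 68 steps computed alike: a median move of -3.8 kcal/mol, eight of ten from -5.6 kcal/mol to -3.2 kcal/mol: this step lies inside that span. For a next step of this class computed alike: add the class's median to the barrier at B3LYP/def2-SVP and allow for 1.8 kcal/mol: in eight of ten or more of these steps the sum lay that near the barrier at B3LYP-D3(BJ)/def2-SVP. For this step too the sum came within the allowance: 2.5 kcal/mol, 0.0 kcal/mol from its barrier at B3LYP-D3(BJ)/def2-SVP; with nothing added the two barriers lie 3.8 kcal/mol apart; this step is itself among the 68 steps counted.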